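Take this step, `CC(=O)OC[C:1](COC/[CH:5]=[CH:2]/[CH:9]=[CH2:6])=[CH2:8]>>CC(=O)OC[C@:1]12COC[C@@H:5]1[CH:2]=[CH:9][CH2:6][CH2:8]2`, and look at what sits on the reacting atoms. C1 carries an acetoxymethyl group and its double bond to the methylene end C8. C1 also carries a methylene that leads through an ether oxygen and a second methylene to C5. C5 opens a chain of two conjugated double bonds, which runs through C2 and C9 to the methylene end C6.

The step drawn here, read from left to right, is an intramolecular Diels-Alder reaction.

What changes? C5-C1 and C6-C8 are the two new bonds. C9-C2 rises to a double bond, while C6-C9, C2-C5 and C8-C1 each drop to a single bond. In the product, a six-membered carbon ring shares a bond with a five-membered ring that holds the oxygen.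

What barrier should you look for? The forecaster reasoned that the ether oxygen conjugated with neither partner. It also thought that the acetoxymethyl group acted mainly by its size. The forecaster concluded that electronic activation would be slight. The forecaster pictured a compact transition state forced by the tether, and it expected a somewhat raised barrier. And the energy of reaction? The forecaster reasoned that trading two pi bonds for two sigma bonds would release plenty of energy. It expected the fused five-membered ring and the quaternary centre to give some of that back.

Now fix the convention: the level is ωB97M-V/def2-TZVP//B3LYP-D3(BJ)/def2-SVP in the gas phase and the energies are given in electronic energy, unless something else is named; a barrier is counted from the reactant at its lowest located minimum. How high is the climb? The calculation gives a barrier in electronic energy above the reactant at its lowest located minimum at ωB97M-V/def2-TZVP//B3LYP-D3(BJ)/def2-SVP in the gas phase that comes to 25.5 kcal/mol. The blind forecast of 26.0 kcal/mol for the barrier in electronic energy above the reactant at its lowest located minimum at ωB97M-V/def2-TZVP//B3LYP-D3(BJ)/def2-SVP in the gas phase was 0.5 kcal/mol too high, which counts as a hit.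

Now walk through the kinds of energy for this same saddle point. With vibrations at their zero point, you have a barrier in electronic energy with zero-point energy above the reactant at its lowest located minimum at ωB97M-V/def2-TZVP//B3LYP-D3(BJ)/def2-SVP in the gas phase that comes to 26.2 kcal/mol. Next comes a barrier in enthalpy above the reactant at its lowest located minimum at ωB97M-V/def2-TZVP//B3LYP-D3(BJ)/def2-SVP in the gas phase that comes to 25.1 kcal/mol. Then you reach a barrier in free energy (harmonic, 1 atm) above the reactant at its lowest located minimum at ωB97M-V/def2-TZVP//B3LYP-D3(BJ)/def2-SVP in the gas phase that comes to 28.0 kcal/mol. Treat the low modes differently and you find a barrier in free energy (low modes after Grimme, 1 atm) above the reactant at its lowest located minimum at ωB97M-V/def2-TZVP//B3LYP-D3(BJ)/def2-SVP in the gas phase that comes to 27.6 kcal/mol.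

What is a standard state? It is the reference pressure or concentration at which each species enters a free energy. Change it and you read a barrier in free energy (harmonic, 1 M) above the reactant at its lowest located minimum at ωB97M-V/def2-TZVP//B3LYP-D3(BJ)/def2-SVP in the gas phase that comes to 28.0 kcal/mol, and with the low modes treated as before, a barrier in free energy (low modes after Grimme, 1 M) above the reactant at its lowest located minimum at ωB97M-V/def2-TZVP//B3LYP-D3(BJ)/def2-SVP in the gas phase that comes to 27.6 kcal/mol.

What about the level of theory? Keeping the structures of the saddle point and of the minima on both sides as B3LYP-D3(BJ)/def2-SVP gave them, the barrier in electronic energy above the reactant at its lowest located minimum in the gas phase is 21.7 kcal/mol at B3LYP-D3(BJ)/def2-SVP, 21.7 kcal/mol at B3LYP-D3(BJ)/6-31G(d), 19.3 kcal/mol at PBE0-D3(BJ)/def2-SVP, 26.9 kcal/mol at ωB97X-D/def2-TZVP and 25.5 kcal/mol at ωB97M-V/def2-TZVP. Take the pairs one at a time. For the change of basis set, set against B3LYP-D3(BJ)/def2-SVP, B3LYP-D3(BJ)/6-31G(d)//B3LYP-D3(BJ)/def2-SVP moves the barrier, counted from the reactant at its lowest located minimum, by 0.1 kcal/mol, which counts as about the same, both in electronic energy in the gas phase. For the change of functional, set against B3LYP-D3(BJ)/def2-SVP, PBE0-D3(BJ)/def2-SVP//B3LYP-D3(BJ)/def2-SVP lowers the barrier, counted from the reactant at its lowest located minimum, by 2.4 kcal/mol, both in electronic energy in the gas phase. For the change of both, set against B3LYP-D3(BJ)/def2-SVP, ωB97X-D/def2-TZVP//B3LYP-D3(BJ)/def2-SVP raises the barrier, counted from the reactant at its lowest located minimum, by 5.2 kcal/mol, both in electronic energy in the gas phase.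

Where does the step lead? The path ends with a -39.1 kcal/mol reaction energy in electronic energy between the minima at the two ends of the path at ωB97M-V/def2-TZVP//B3LYP-D3(BJ)/def2-SVP in the gas phase. The geometry's own level has a -35.3 kcal/mol reaction energy in electronic energy between the minima at the two ends of the path at B3LYP-D3(BJ)/def2-SVP in the gas phase. The two sides show a -35.3 kcal/mol reaction energy in electronic energy between the separate, relaxed molecules of the two sides at ωB97M-V/def2-TZVP//B3LYP-D3(BJ)/def2-SVP in the gas phase. The blind forecast of -37.0 kcal/mol for the reaction energy in electronic energy between the separate, relaxed molecules of the two sides at ωB97M-V/def2-TZVP//B3LYP-D3(BJ)/def2-SVP in the gas phase was 1.7 kcal/mol too low, which counts as a hit.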